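Question: what stands on each side of this step, which bonds are new and which are gone, and what does the calculation give for it?

In `O=[N+]([O-])c1cccc([C@:8]2(C(F)(F)F)[CH2:3][C:6](=O)[O:4]2)c1>>O=[C:6]=[O:4].O=[N+]([O-])c1cccc([C:8](C(F)(F)F)=[CH2:3])c1`, C8 carries a trifluoromethyl group and a benzene ring with a nitro group meta to C8, C3 carries two hydrogens, and C6 carries a carbonyl oxygen outside the ring.

As drawn, from left to right, this step is a loss of carbon dioxide from a beta-lactone ([2+2] cycloreversion to an alkene).

The left side is one molecule, `O=[C:6]1[CH2:3][C@:8](c2cccc([N+](=O)[O-])c2)(C(F)(F)F)[O:4]1`, built on a four-membered lactone ring. Going round that ring, C8 is bonded to C3, C3 to C6, C6 to O4, and O4 back to C8. C8 is the one stereocentre drawn.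

The right side is two molecules. The first is carbon dioxide, `O=[C:6]=[O:4]`, whose carbon is C6 and whose two oxygens are O4 and the former carbonyl oxygen. The second is an alkene, `[CH2:3]=[C:8](c1cccc([N+](=O)[O-])c1)C(F)(F)F`, with C3 as its methylene end and C8 as its other alkene carbon, which bears the trifluoromethyl group and the nitro-substituted benzene ring.

Two bonds of the ring break: C3-C6 is lost, and C8-O4 is lost. Each of the two remaining ring bonds rises to a double bond: C3-C8 becomes the alkene bond, and O4-C6 becomes a carbon-oxygen double bond of carbon dioxide. C8 is no longer a stereocentre in the alkene.

A reaction energy is the difference between the separate, relaxed molecules of the two sides; all energies are electronic energies in the gas phase; one set of geometries, optimised at B3LYP-D3(BJ)/def2-SVP, serves both levels. At B3LYP-D3(BJ)/def2-SVP this step's reaction energy is -10.7 kcal/mol; at ωB97M-V/def2-TZVP it is -9.6 kcal/mol; the shift is +1.1 kcal/mol. For this class (172 counted steps), the same change of level shifts the reaction energy by +1.2 kcal/mol in the median, by +0.3 kcal/mol to +1.7 kcal/mol in eight of ten; this step, one of those counted, lies inside that span. With a further step of this class in hand, add 1.2 kcal/mol to its reaction energy at B3LYP-D3(BJ)/def2-SVP to estimate the one at ωB97M-V/def2-TZVP, with a margin of 0.9 kcal/mol, that span's farthest reach from its median; such a margin covers the move from one level to the other and says nothing of the error left at the second. For this step the rule yields -10.7 kcal/mol plus 1.2 kcal/mol, that is -9.5 kcal/mol, against -9.6 kcal/mol at ωB97M-V/def2-TZVP, 0.1 kcal/mol away, inside the margin.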